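The problem as it is set: take the step `C[C:9](=O)[O:4]/[C:6](O)=[C:5](\C)O>>C[C:9](=O)[C:5](C)(O)[C:6](O)=[O:4]`, in which an acetyl group changes its place within one molecule. How high is the barrier, and where does the transition state stand between reactant and product? The convention for the answer is this: barriers are counted from the reactant as the data set optimised it on its own; unless something else is named they are given in electronic energy, in the gas phase, at B3LYP-D3/TZVP. The energies are the RGD1 data set's own, at B3LYP-D3/TZVP; the set assigned the saddle point to this reaction with a trained classifier and reports no path followed from it at a DFT level; bond orders and charges are ours, at B3LYP-D3(BJ)/def2-SVP on the data set's geometries.

What has to be known at the start is which bonds change, and the drawn structures tell that. In the reactant `C[C:9](=O)[O:4]/[C:6](O)=[C:5](\C)O` the acetyl carbon C9 is bonded to the oxygen O4, and O4 is bonded to C6. In the product `C[C:9](=O)[C:5](C)(O)[C:6](=[O:4])O` the acetyl carbon is bonded to C5. C9-C5 forms. C9-O4 breaks. C6-O4 rises to a double bond, and C6-C5 drops to a single bond. The four reacting atoms C9, O4, C6 and C5 make a ring of four atoms at the transition state, and the product side is one molecule.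

What would one say of the height without a calculation? The forecaster reasoned that a shift through four centres should be costly in itself. It thought that the hydroxy groups would make C5 a good nucleophile, and that the acetyl carbonyl would make C9 a good acceptor. The forecaster pictured a polar transition state, something like an acylium fragment held close to an enolate fragment, and it reasoned that this polarity would bring the barrier down. It expected that charge separation with nothing around to steady it would still keep the cost up.

How high is it, then? The calculation gives a barrier of 41.7 kcal/mol in electronic energy at B3LYP-D3/TZVP in the gas phase (above the reactant as the data set optimised it on its own). On the height, the blind forecast of 34.0 kcal/mol for the barrier in electronic energy at B3LYP-D3/TZVP in the gas phase (above the reactant as the data set optimised it on its own) came out 7.7 kcal/mol too low.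

What does the step give back? For the two sides the calculation gives a reaction energy of -14.7 kcal/mol in electronic energy at B3LYP-D3/TZVP in the gas phase (between the molecules of the two sides, each as the data set optimised it on its own). For the way back it gives a 56.5 kcal/mol reverse barrier in electronic energy at B3LYP-D3/TZVP in the gas phase (above the product as the data set optimised it on its own).

Next, what does the ring look like at the saddle point? The forecaster expected the carbon-oxygen bond to be markedly stretched there. It reasoned that the carbon-carbon bond would be the longer of the two, since it thought that bond forms after the other breaks. It expected the methyl group on C5 to lengthen the new bond a little further.

The calculated geometry has C9-C5 at 2.33 Å and C9-O4 at 1.88 Å at the transition state. On the new bond, the forecast of 2.15 Å for C9-C5 came out 0.18 Å too short. On the old bond, the forecast of 1.95 Å for C9-O4 came out 0.07 Å too long, which counts as a hit.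

On what scale can two unlike bonds be set beside each other? The scale used is this: bond orders are Wiberg bond orders in the IAO basis and charges are IAO charges, at B3LYP-D3(BJ)/def2-SVP on the data set's geometries. How far has each bond come on that scale? The calculation finds that C9-O4 has made 67% of its change in bond order at the transition state, and that C9-C5 has made 22% of its change in bond order. Set side by side, C9-O4 is further along than C9-C5 at the transition state. How polar is the acetyl carbon's surrounding? The calculation puts a charge of 0.45 e on C9 at the transition state and a charge of -0.53 e on O4.

Where does that place the saddle point? Over both bonds, the two forming and breaking bonds have made 45% of their change in bond order on average, and the saddle point is central.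

In short: a barrier of 41.7 kcal/mol in electronic energy at B3LYP-D3/TZVP in the gas phase (above the reactant as the data set optimised it on its own); a central transition state.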